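Start from the drawing: `c1coc(/[CH:4]=[CH:2]/[CH:5]=[CH2:7])c1.CC(=O)OC[CH:3]=[O:9]>>CC(=O)OC[C@H:3]1[C@@H:4](c2ccco2)[CH:2]=[CH:5][CH2:7][O:9]1`. On the left, the chain runs C4, C2, C5, C7, with double bonds between C4 and C2 and between C5 and C7. C4 carries the furan ring, and C7 is a bare methylene end. The partner is an aldehyde: C3 carries the acetoxymethyl group, and O9 is the carbonyl oxygen with nothing else on it. Reading across the arrow, the furan-bearing end of the chain meets the carbon with the acetoxymethyl group, and the methylene end meets the oxygen. C4-C3 and C7-O9 are the new bonds. C3-O9 drops to a single bond, C4-C2 and C5-C7 drop to single bonds, and C2-C5 rises to a double bond. The product has a ring of six atoms: O9, C3, C4, C2, C5, C7. The furan ring and the acetate ester appear unchanged on both sides.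

As drawn, from left to right, this step is a hetero-Diels-Alder reaction of a diene with a heterodienophile.

The saddle point and the minima on both sides were optimised at B3LYP-D3(BJ)/def2-SVP in gas phase. At the saddle point the reacting atoms form a ring of six atoms, and the transition state is endo, with acetoxymethyl as the reference group. Every other level in these notes is a single point on those optimised structures. How high is the barrier? How far does that number differ from level to level? And what is the reaction energy at each level? Note to self: all of this concerns these levels and this one saddle point, nothing more.

Unless the sentence names something else, read every energy as electronic energy at B3LYP-D3(BJ)/def2-SVP in the gas phase and every barrier as measured from the separated molecules.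

I take the levels by name, with the shifts ahead of the barriers themselves. To begin, going from B3LYP-D3(BJ)/def2-SVP to B3LYP/def2-SVP//B3LYP-D3(BJ)/def2-SVP, in electronic energy in the gas phase, raises the barrier, counted from the separated molecules, by 12.7 kcal/mol. Then come two levels that share a functional and differ in basis set. With the first of the pair, going from B3LYP-D3(BJ)/def2-SVP to M06-2X/6-311+G(d,p)//B3LYP-D3(BJ)/def2-SVP, in electronic energy in the gas phase, raises the barrier, counted from the separated molecules, by 3.6 kcal/mol. With the second, going from B3LYP-D3(BJ)/def2-SVP to M06-2X/def2-TZVP//B3LYP-D3(BJ)/def2-SVP, in electronic energy in the gas phase, raises the barrier, counted from the separated molecules, by 5.5 kcal/mol. The next level brings another functional, and going from B3LYP-D3(BJ)/def2-SVP to PBE0-D3(BJ)/def2-TZVP//B3LYP-D3(BJ)/def2-SVP, in electronic energy in the gas phase, raises the barrier, counted from the separated molecules, by 2.2 kcal/mol. For the remaining level, going from B3LYP-D3(BJ)/def2-SVP to ωB97X-D/6-311+G(d,p)//B3LYP-D3(BJ)/def2-SVP, in electronic energy in the gas phase, raises the barrier, counted from the separated molecules, by 5.2 kcal/mol.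

Now the barriers themselves, in the same order, with the geometry's own level in front. Level after level on the same structures (the saddle point and the minima on both sides, from B3LYP-D3(BJ)/def2-SVP), the barrier in electronic energy above the separated molecules in the gas phase reads 17.8 kcal/mol at B3LYP-D3(BJ)/def2-SVP, 30.5 kcal/mol at B3LYP/def2-SVP, 21.4 kcal/mol at M06-2X/6-311+G(d,p), 23.3 kcal/mol at M06-2X/def2-TZVP, 20.0 kcal/mol at PBE0-D3(BJ)/def2-TZVP and 23.0 kcal/mol at ωB97X-D/6-311+G(d,p).

Now the reaction energies, product against the two reactants, in that order again. The starting entry is a -21.0 kcal/mol reaction energy in electronic energy between the separate, relaxed molecules of the two sides at B3LYP-D3(BJ)/def2-SVP in the gas phase. Beside it stands a -11.0 kcal/mol reaction energy in electronic energy between the separate, relaxed molecules of the two sides at B3LYP/def2-SVP//B3LYP-D3(BJ)/def2-SVP in the gas phase. Next comes a -24.3 kcal/mol reaction energy in electronic energy between the separate, relaxed molecules of the two sides at M06-2X/6-311+G(d,p)//B3LYP-D3(BJ)/def2-SVP in the gas phase. Then there is a -22.5 kcal/mol reaction energy in electronic energy between the separate, relaxed molecules of the two sides at M06-2X/def2-TZVP//B3LYP-D3(BJ)/def2-SVP in the gas phase. The calculation also returns a -22.9 kcal/mol reaction energy in electronic energy between the separate, relaxed molecules of the two sides at PBE0-D3(BJ)/def2-TZVP//B3LYP-D3(BJ)/def2-SVP in the gas phase. The set closes with a -22.8 kcal/mol reaction energy in electronic energy between the separate, relaxed molecules of the two sides at ωB97X-D/6-311+G(d,p)//B3LYP-D3(BJ)/def2-SVP in the gas phase.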